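Look at what is drawn on the board: `O=C(CCc1ccccc1)/[CH:9]=[CH:4]/[C@@H](O)Cc1ccccc1.[CH:6]1[CH:3]=[CH:1]C[CH:7]=1>>[C@@H](O)([C@@H:4]1[C@@H:9](C(=O)CCc2ccccc2)[C@@H:1]2C[C@H:7]1[CH:6]=[CH:3]2)Cc1ccccc1`. You see the substrate, with a ketone carbonyl bonded to C9 and a double bond between C9 and C4. C4 carries the carbon that bears the hydroxyl group. Beside it stands the cyclopentadiene, with its double bonds C7-C6 and C3-C1. What must change? C4-C7 forms, C9-C1 forms, and a new ring closes through both. C9-C4 falls to a single bond, as do C7-C6 and C3-C1, and C6-C3 becomes double.

The reaction is a Diels-Alder reaction.

What would you say from the drawings? The forecaster was given the drawings, the changing bonds, the method and the questions, but no number. The forecaster reasoned that both new bonds would form in a single step at unequal rates. It thought the ketone carbonyl would polarize the alkene. It reasoned that the beta carbon C4 should be the more electrophilic site. It expected C4-C7 to be clearly shorter than C9-C1 at the saddle.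

And how high should the barrier be? The forecaster judged the cyclopentadiene a highly reactive partner. It thought the one carbonyl should help further. It assumed that substituents on both alkene carbons would cost a little. It reasoned that a barrier in electronic energy would carry no entropy penalty. It thought the two phenyl groups could gain dispersion contact with the cyclopentadiene at the saddle point. From these points it inferred a figure for the barrier and a length for each new bond.

Now turn to the calculation. Behind both energies and geometries stands the neural network potential OrbMol v2. The potential aims to copy ωB97M-V with def2-TZVPD. Energies and geometries both carry a correction from a small network taught on similar steps at the potential's target DFT level. Energies are gas-phase electronic energy, counted from the separated molecules.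

Begin with the energy of the whole step, which comes with a -36.9 kcal/mol reaction energy, between the separate, relaxed molecules of the two sides. How high is the barrier? The computation returns an 8.4 kcal/mol barrier. The blind guess of 12.0 kcal/mol for the barrier lies 3.6 kcal/mol over the calculated value. The path began from a single starting conformer.

What does the saddle point look like? One definition will help you here: the charges and the Wiberg bond orders come from GFN2-xTB. Take C4-C7 with a bond order of 0.43 in the transition structure and C9-C1 with a bond order of 0.21. Beside them, the old alkene of the substrate shows C9-C4 with a bond order of 1.42. The cyclopentadiene part has C7-C6 with a bond order of 1.40, C6-C3 with a bond order of 1.38 and C3-C1 with a bond order of 1.53.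

How long are the new bonds once made? You find C4-C7 measuring 1.56 Å at the product end and a C9-C1 distance of 1.57 Å in the path's last minimum.

Now the distances between the two reactants at the saddle point. The optimised structure has C4-C7 measuring 2.03 Å at the saddle point. The forecast of 2.12 Å for C4-C7 is 0.09 Å longer than the calculated value. Its counterpart shows C9-C1 measuring 2.45 Å at the saddle point. The forecast of 2.42 Å for C9-C1 is 0.03 Å shorter than the calculated value.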